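The question is how high the barrier stands on each of the two ways in which `[N-]=[N+]=Cc1ccc(Cl)cc1` can add across the triple bond of `CC#CCC#N`, and what can be said about the two transition states.

Start with the drawn structures. In `Clc1ccc([CH:1]=[N+:4]=[N-:8])cc1` the carbon end C1 of the diazo group carries a hydrogen and the chlorophenyl ring, N4 is the central nitrogen, and the terminal N8 carries no group at all. In `C[C:6]#[C:3]CC#N` the triple bond joins C6, which carries a methyl group, to C3, which carries a cyanomethyl group. A methylene stands between C3 and the cyano group.

The ends of the diazo unit are C1 and N8, the ends of the triple bond are C3 and C6, and they can pair up in two ways. Each way makes two new bonds and closes a ring of five atoms. Path 1 joins C1 to C6 and N8 to C3: `Clc1ccc([CH:1]=[N+:4]=[N-:8])cc1.C[C:6]#[C:3]CC#N>>C[C:6]1=[C:3](CC#N)[N:8]=[N:4][C@@H:1]1c1ccc(Cl)cc1`. Path 2 joins C1 to C3 and N8 to C6: `Clc1ccc([CH:1]=[N+:4]=[N-:8])cc1.C[C:6]#[C:3]CC#N>>C[C:6]1=[C:3](CC#N)[C@H:1](c2ccc(Cl)cc2)[N:4]=[N:8]1`. On both paths C1-N4 drops to a single bond and C3-C6 drops from a triple to a double bond.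

The drawn products differ in their neighbours. In the ring of path 1 the carbon with the chlorophenyl ring is bonded to the carbon with the methyl group, and the carbon with the cyanomethyl group is bonded to nitrogen. In the ring of path 2 the carbon with the chlorophenyl ring is bonded to the carbon with the cyanomethyl group, and the carbon with the methyl group is bonded to nitrogen.

One would expect the diazo carbon C1 to seek C3, the carbon bearing the cyanomethyl group. The forecaster reasoned that the methylene would insulate the cyano group from the triple bond, so that this pull should be small. The forecaster argued that path 2 would put the aryl ring and the cyanomethyl group on adjacent atoms, where both should lean into the same region of space. Path 1 should leave these two groups on opposite corners of the ring. The forecaster judged that this side-by-side placing would be the more reliable discriminator. The forecaster expected that path 1 would have the lower barrier by a modest margin. Neither effect was expected to be large.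

What follows is electronic energy at ωB97M-V/def2-TZVP on geometries from B3LYP-D3(BJ)/def2-SVP in the gas phase, with each barrier counted from the separated molecules, wherever nothing else is named. Now the order of the two barriers. The blind forecast that path 1 would have the lower barrier does not hold: the barrier in electronic energy above the separated molecules at ωB97M-V/def2-TZVP//B3LYP-D3(BJ)/def2-SVP in the gas phase on path 1, 16.3 kcal/mol, is higher than that on path 2, 14.4 kcal/mol. On the size of the gap, the blind forecast of 1.5 kcal/mol for the gap by which path 1 would lie below the other, both barriers taken in electronic energy above the separated molecules at ωB97M-V/def2-TZVP//B3LYP-D3(BJ)/def2-SVP in the gas phase, came out 3.4 kcal/mol too large.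

With both heights in place, the next thing to inspect is the pair of transition states themselves. In each, the reacting atoms form a ring of five atoms. The bond orders are of Wiberg's kind, in the IAO basis and the charges are IAO charges, at B3LYP-D3(BJ)/def2-SVP. The forming ring of the first orientation shows 2.29 Å for C1-C6 and 2.25 Å for N8-C3 at the transition state of path 1. The alkyne end of that ring has C6 with a charge of -0.05 e and C3 with a charge of -0.09 e. The rival ring shows 2.26 Å for C1-C3 and 2.27 Å for N8-C6 at the transition state of path 2. Its alkyne end has C3 with a charge of -0.10 e and C6 with a charge of -0.04 e. The transition state is early in both paths. For the two outer atoms of the diazo unit, the two paths are about the same in the charge on C1 and the charge on N8, all at the transition state.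

The verdict on the two routes can now be stated. Path 2 is favoured over path 1, of the paths computed. In figures, the barrier in electronic energy above the separated molecules at ωB97M-V/def2-TZVP//B3LYP-D3(BJ)/def2-SVP in the gas phase of path 1 lies 1.9 kcal/mol above that of path 2.

The two ring products come next, and the reaction energy in electronic energy between the separate, relaxed molecules of the two sides at ωB97M-V/def2-TZVP//B3LYP-D3(BJ)/def2-SVP in the gas phase on path 2, -55.0 kcal/mol, and that on path 1, -54.3 kcal/mol, are about the same.

One last comparison stays with the same two transition states: the barrier in electronic energy above the separated molecules at B3LYP-D3(BJ)/def2-SVP in the gas phase on path 2, 10.6 kcal/mol, is lower than that on path 1, 12.8 kcal/mol.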